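Which bonds change in `O=[C:5]=[CH:9]Cl.O=[C:3]=[CH:8]C(F)(F)F>>O=[C:5]1[C@@H:9](Cl)[C:3](=O)[C@H:8]1C(F)(F)F`, and how high is the barrier of this step?

The chlorine atom sits on C9 of `O=[C:5]=[CH:9]Cl`, and the trifluoromethyl group sits on C8 of `O=[C:3]=[CH:8]C(F)(F)F`. Each of these two carbons also bears one hydrogen atom. Next to C9 stands C5, joined to it by a carbon-carbon double bond, and next to C8 stands C3, joined to it in the same way. C5 and C3 are the central carbons of their molecules: each has a double bond to its carbon neighbour, a double bond to an oxygen atom, and no other substituent. The two molecules differ in the group on the outer carbon: chlorine on one, trifluoromethyl on the other.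

The step drawn here, read from left to right, is a [2+2] cycloaddition of two ketenes to a cyclobutane-1,3-dione.

The pairing of the atoms can be read from the labels. C9, the carbon with the chlorine atom, is bonded to C3, the central carbon of the other molecule: the new bond C9-C3 forms. C8, the carbon with the trifluoromethyl group, is bonded to C5 in the same way: the new bond C5-C8 forms. Two bonds form, each between an outer carbon of one molecule and the central carbon of the other. C9-C5 drops to a single bond, and C8-C3 drops to a single bond. The two carbon-oxygen double bonds are drawn alike on both sides of the arrow, and the chlorine atom, the trifluoromethyl group and the two hydrogen atoms keep their carbons.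

What is new in `O=[C:5]1[C@@H:9](Cl)[C:3](=O)[C@H:8]1C(F)(F)F` is a four-membered carbon ring, running C5, C9, C3, C8 and back to C5, with the carbonyl carbons C5 and C3 opposite each other; C9 now bears chlorine and hydrogen, C8 bears trifluoromethyl and hydrogen, and both are drawn as stereocentres.

Both barriers count from the separated molecules, at B3LYP-D3(BJ)/def2-SVP, with geometries and harmonic frequencies of that level, as ideal gases at 298.15 K and 1 atm each; in this class two molecules meet at the saddle point. A Gibbs free energy of activation adds to the electronic barrier the changes in zero-point energy, thermal enthalpy and, times minus the temperature, entropy. The barrier goes from 12.8 kcal/mol in electronic energy to 26.1 kcal/mol in free energy: by +13.3 kcal/mol. The entropy term alone comes to +12.7 kcal/mol: at the saddle point two molecules move as one unit, and free motion has turned into vibration. 99 reactions of the class are counted: their median correction is +13.8 kcal/mol, and four of five run from +12.9 kcal/mol to +14.7 kcal/mol; here it lies inside that range. Adding 13.8 kcal/mol to the electronic barrier of each of these reactions gave the one in free energy to within 0.9 kcal/mol in at least four cases in five: the margin to keep. Here: 12.8 kcal/mol plus 13.8 kcal/mol makes 26.6 kcal/mol, against 26.1 kcal/mol computed: 0.5 kcal/mol apart, inside the margin.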